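`[O:6]=[CH:4][NH:7][CH3:9]`

Four reacting atoms, C9, N7, C4 and O6, make up the ring at the saddle point of this step: `[O:6]=[CH:4][NH:7][CH3:9]>>[H]/[N:7]=[CH:4]/[O:6][CH3:9]`. The bonds that change in this step: a carbon-oxygen bond forms, a carbon-nitrogen bond breaks, a carbon-nitrogen single bond becomes a double bond and a carbon-oxygen double bond becomes a single bond; the members of its class, steps that start from one molecule, drawn from two public data sets and recomputed here, share this pattern. Of a structure only the changing bonds, and which of them have an atom in common, decide on membership; 10 non-hydrogen atoms is the largest member's size. Now put the labels on that for yourself. What do you have on the left? An amide with a methyl group on its nitrogen. C4 carries one hydrogen, a double bond to O6 and a single bond to N7. N7 carries one hydrogen as well, and C9 is a methyl carbon with three hydrogens. Every atom is drawn without a formal charge. Which carbon-oxygen bond forms? C9-O6, between the methyl carbon and the amide oxygen. Which carbon-nitrogen bond breaks? C9-N7, the bond from that methyl carbon to nitrogen. And the other two bonds? N7-C4 rises to a double bond, and C4-O6 drops to a single bond. What is new on the right? You now have an imidate, with the methyl group on O6, which bears single bonds to C4 and C9. N7 bears its hydrogen and the double bond to C4, and C4 bears that double bond, the single bond to O6 and its hydrogen. B3LYP-D3(BJ)/def2-SVP, gas phase, for energies, geometries and harmonic frequencies alike; in this class one molecule passes through the saddle point, and both barriers count from the minimum at the reactant end of the path. To the electronic barrier is added the change in zero-point energy, the energy that a molecule's vibrations keep even at absolute zero. This step's barrier goes from 74.7 kcal/mol in electronic energy to 72.2 kcal/mol with zero-point energy: by -2.5 kcal/mol. 111 steps counted for the class: a median correction of -2.5 kcal/mol, four in five between -2.8 kcal/mol and -1.6 kcal/mol; this step's correction lies inside that range. With only the electronic barrier of a further step in hand: take off 2.5 kcal/mol, keep 0.9 kcal/mol as margin; at least four of five counted steps lay inside. 74.7 kcal/mol less 2.5 kcal/mol leaves 72.2 kcal/mol; computed: 72.2 kcal/mol; the gap, 0.0 kcal/mol, lies inside the margin.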